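A: The problem as set: for `[H]/N=[C:9](/C[C:2]#[N:5])[C:3](C)=O>>[H]/N=[C:9]1\C\[C:2]1=[N:5]\[C:3](C)=O`, how high is the barrier above the reactant, and where does the transition state lie between the two sides?
The energies are electronic energies at B3LYP-D3/TZVP in the gas phase, each side as the set optimised it: the energies and the saddle point come from the RGD1 data set, which assigned the saddle point to this reaction with a trained classifier and reports no path followed from it at a DFT level. Ours are the bond orders (Wiberg, IAO basis) and the IAO charges, at B3LYP-D3(BJ)/def2-SVP on the set's geometries.
B: Which bonds change?
A: Reading the drawn structures: C3-C9 breaks, C3-N5 forms, and C9-C2 forms. The new C9-C2 bond closes a three-membered carbon ring. The four reacting atoms make a ring of four at the saddle point.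
B: What would one expect for the height?
A: The forecaster reasoned that the small ring with its exocyclic double bonds would carry a heavy energetic cost. It reasoned that this cost should be paid at the transition state, and it expected only slight help from the acetyl group and the imine nitrogen.
B: And the result?
A: The calculation gives a 95.6 kcal/mol barrier above the reactant. On the height: the blind forecast of 50.0 kcal/mol for the barrier came out 45.6 kcal/mol too low.
B: How do the two sides compare?
A: The calculation gives a reaction energy of 44.3 kcal/mol. For the way back it gives a reverse barrier of 51.3 kcal/mol above the product.
B: Now the geometry. What was pictured?
A: The forecaster expected the breaking bond to be stretched beyond a normal single bond. It thought the ring-closing contact should be shortened markedly from its distance in the reactant.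
B: What does the saddle point show?
A: The calculation gives 1.90 Å for C9-C2 and 1.76 Å for C3-N5 and 2.41 Å for C3-C9 at the transition state. On the ring-closing bond: the forecast of 1.90 Å for C9-C2 came out exactly right, which counts as a hit. On the breaking bond: the forecast of 2.10 Å for C3-C9 came out 0.31 Å too short.
B: How far has each bond changed there?
A: In shares of bond order: C3-C9 has made 76% of its change in bond order, C3-N5 has made 48% of its change in bond order, and C9-C2 has made 34% of its change in bond order. On the average: the three forming and breaking bonds have made 52% of their change in bond order on average. On its position: the saddle point is central.
Answer: a barrier of 95.6 kcal/mol above the reactant at B3LYP-D3/TZVP; a central transition state.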